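A: Look at the structures: `O=[N+]([O-])c1ccc(-[c:3]2[o:2][c:6](=O)[n:7](C3CC3)[n:1]2)cc1>>O=[C:6]=[O:2].O=[N+]([O-])c1ccc([C:3]#[N+:1][N-:7]C2CC2)cc1`. The forecaster thought that the ring would simply unzip into two fragments, with both ring bonds breaking at once.

B: The step drawn here, read from left to right, is a loss of carbon dioxide from a 1,3,4-oxadiazol-2(3H)-one to a nitrile imine. What exactly does the drawing show?

A: The ring has five atoms: C3, O2, C6, N7 and N1. C3 carries the nitrophenyl group, N7 carries the cyclopropyl group, and C6 carries the carbonyl oxygen. The nitro group stands para to C3 on the benzene ring. C3-O2 and N7-C6 break, and carbon dioxide leaves with C6, O2 and the carbonyl oxygen. On the product side C3 stands in a triple bond to N1, with a positive charge on N1 and a negative charge on N7. Nothing adds and no hydrogen moves.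

B: To someone with only that drawing, would the two breaking bonds look alike?

A: The forecaster reasoned that they would differ. The forecaster argued that N7-C6 would be reluctant to stretch because of amide-like delocalization next to the carbonyl. The forecaster reasoned that C3-O2 could lengthen more readily because C3-N1 could tighten toward a triple bond meanwhile. The forecaster expected C3-O2 to end up clearly longer than N7-C6 at the saddle point.

B: What should all of that cost?

A: The forecaster reasoned that the barrier would have to pay for disrupting the ring delocalization before carbon dioxide formation could compensate.

B: Did it give the aryl group any weight?

A: The forecaster assumed that the para nitro group would stabilize the dipole but not dramatically.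

B: And the look of the saddle point?

A: The forecaster pictured both bonds as substantially but not fully stretched and the product as not yet formed. The forecaster concluded that the transition state would be central.

B: Then on to the calculation. What does the whole step cost?

A: Here the level is ωB97M-V/def2-TZVP//B3LYP-D3(BJ)/def2-SVP in the gas phase, energies are told in electronic energy and a barrier is measured from the reactant at its lowest located minimum, save where something else is named. For the whole step the calculation has a 52.3 kcal/mol reaction energy between the separate, relaxed molecules of the two sides, in electronic energy at ωB97M-V/def2-TZVP//B3LYP-D3(BJ)/def2-SVP in the gas phase.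

B: And the climb to the saddle point?

A: Keeping the structures of the saddle point and of the minima on both sides as B3LYP-D3(BJ)/def2-SVP gave them, the barrier in electronic energy above the reactant at its lowest located minimum in the gas phase is 55.9 kcal/mol at B3LYP-D3(BJ)/def2-SVP, 61.3 kcal/mol at M06-2X/6-311+G(d,p), 64.0 kcal/mol at ωB97X-D/def2-SVP, 61.9 kcal/mol at ωB97X-D/def2-TZVP and 63.2 kcal/mol at ωB97M-V/def2-TZVP. The blind forecast of 40.0 kcal/mol for the barrier in electronic energy above the reactant at its lowest located minimum at ωB97M-V/def2-TZVP//B3LYP-D3(BJ)/def2-SVP in the gas phase lies 23.2 kcal/mol under the calculated value.

B: Now the geometry, one bond at a time. What happens to C3-O2?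

A: The optimised structures have a C3-O2 distance of 1.36 Å at the reactant end of the path and a C3-O2 distance of 2.43 Å at the transition state. The forecast of 2.05 Å for C3-O2 is 0.38 Å shorter than the calculated value.

B: And N7-C6, the bond beside the carbonyl?

A: Here the path runs from an N7-C6 distance of 1.38 Å at the reactant end of the path to an N7-C6 distance of 1.71 Å at the transition state. The forecast of 1.85 Å for N7-C6 is 0.14 Å longer than the calculated value and counts as a hit.

B: Which atoms carry the charge as the ring opens?

A: The bond orders are of Wiberg's kind, in the IAO basis and the charges are IAO charges, at B3LYP-D3(BJ)/def2-SVP. The calculation has a charge of -0.30 e on O2 at the reactant end of the path and a charge of -0.51 e on O2 at the transition state. For the carbonyl carbon the values are a charge of 0.53 e on C6 at the reactant end of the path and a charge of 0.58 e on C6 at the transition state. The ring nitrogen that loses its bond to that carbon shows a charge of -0.05 e on N7 at the reactant end of the path and a charge of -0.11 e on N7 at the transition state.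

B: How do the bond orders stand at the saddle point?

A: The bond order of C3-O2 at the transition state, 0.13, is smaller than that of N7-C6, 0.56. Among the bonds that stay, the saddle point has a bond order of 2.15 for C3-N1 at the transition state, a bond order of 1.59 for C6-O2 and a bond order of 1.31 for N1-N7.

B: How far has each breaking bond come, then?

A: C3-O2 has made 88% of its change in bond order, and N7-C6 has made 51% of its change in bond order. At the transition state, C3-O2 is further along than N7-C6, and along the path the bonds change in one stage. The two breaking bonds have made 69% of their change in bond order on average at the transition state. The blind forecast that the transition state would be central does not hold: this is a late transition state.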